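`C[N+:6](=[CH2:4])[CH-:3]/[CH:2]=[C:8](/Cl)[CH3:5]`

Student: When the hydrogen moves along this ylide, how far has it got at the top of the path?

Tutor: Where exactly does H5 stand at the transition state, between C5 and C4? Let us begin with the drawing: `C[N+:6](=[CH2:4])[CH-:3]/[CH:2]=[C:8](/Cl)[CH3:5]>>C[N:6]([CH3:4])/[CH:3]=[CH:2]\[C:8](Cl)=[CH2:5]`.

The step drawn here, read from left to right, is a [1,6] shift of hydrogen from a methyl group, cis to the dipole on the far carbon of the vinyl group, to the methylene end of a vinyl azomethine ylide, giving an N-methyl-1-aminodiene.

The atom that travels is H5. It sits on C5, the methyl carbon attached to C8, and C8 also carries the chlorine. Its destination is C4, the methylene carbon double-bonded to N6. N6 bears the formal positive charge and a methyl group of its own, while C3, its other neighbour in the chain, bears the formal negative charge. The bond H5-C5 breaks and the bond H5-C4 forms. The chain between them changes too: C5-C8 rises to a double bond, C8-C2 drops to a single bond, C2-C3 rises to a double bond, and N6-C4 drops to a single bond. The product drawing has no formal charges left.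

Now for the moving hydrogen itself. What are the two distances at the saddle point? The reactant has an H5-C5 distance of 1.12 Å at the reactant end of the path, and the optimised saddle point has lengths of 1.53 Å for H5-C4 and 1.27 Å for H5-C5 at the transition state.

How far has each bond come? By bond order is meant the Wiberg bond order in the IAO basis, by charge the IAO charge, at B3LYP-D3(BJ)/def2-SVP. H5-C4 has covered 33% of the way to its product bond order at the transition state, and H5-C5 has covered 34% of the way to its product bond order. H5-C5 and H5-C4 are about equally far along at the transition state.

What charge does H5 carry on the way? H5 carries a charge of 0.13 e on H5 at the reactant end of the path and a charge of 0.14 e on H5 at the transition state.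

Where between reactant and product does this point lie? The transition state is early, and the path runs in one stage.

How high is the climb to it? Unless something else is named, barriers are counted from the minimum at the reactant end of the path and given in free energy (low modes after Grimme, 1 M), in the gas phase, at ωB97M-V/def2-TZVP//B3LYP-D3(BJ)/def2-SVP. The climb comes out as a barrier of 5.1 kcal/mol above the minimum at the reactant end of the path, in free energy (low modes after Grimme, 1 M) at ωB97M-V/def2-TZVP//B3LYP-D3(BJ)/def2-SVP in the gas phase.

And where does the step end? The calculation closes it with a reaction energy that comes to -25.3 kcal/mol between the minima at the two ends of the path, in free energy (low modes after Grimme, 1 M) at ωB97M-V/def2-TZVP//B3LYP-D3(BJ)/def2-SVP in the gas phase.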